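In `C[C:9]([CH3:3])=[CH:8][CH-:6][N+:10]#[C:1]c1cc(F)cc(F)c1>>C[C:9](=[CH2:3])/[CH:8]=[CH:6]\[N:10]=[CH:1]\c1cc(F)cc(F)c1` the bond to be made is H3-C1 and the bond to be broken is H3-C3. As drawn, from left to right, this step is a [1,6] shift of hydrogen from a methyl group, cis to the dipole on the far carbon of the vinyl group, to the nitrile carbon of a C-vinyl nitrile ylide, giving a 2-azatriene. The reactant carries a formal negative charge on C6 and a formal positive charge on the neighbouring N10, and N10 is triple-bonded to C1. Besides N10, C1 bears a phenyl ring with two fluorine atoms, each meta to the ring carbon attached to C1, and C1 has no hydrogen. C6 carries one hydrogen and is joined to C8, which also carries one hydrogen and is double-bonded to C9. C9 bears two methyl groups: C3 is the carbon of one of them, and H3 is one of its three hydrogens. The chain from C3 to C1 runs through C9, C8, C6 and N10, which places C3 and C1 at the two ends of a line of six heavy atoms. The product is uncharged. In it, C1 bears the former H3 and the phenyl ring and is double-bonded to N10. C3-C9 rises to a double bond, and C3 is now a methylene end with two hydrogens. C8-C6 rises to a double bond, and C9-C8 drops to a single bond. As drawn, C9 and N10 stand cis across C8-C6, and C6 and the phenyl ring stand trans across the double bond to C1. Both barriers are electronic energies in the gas phase, counted from the reactant at its lowest located minimum, on geometries from B3LYP-D3(BJ)/def2-SVP. -1.2 kcal/mol: by so much this step's barrier moves from M06-2X/def2-TZVP, 16.5 kcal/mol, to ωB97M-V/def2-TZVP, 15.3 kcal/mol. Computed alike, 166 steps of its class show a median move of -1.0 kcal/mol; between -1.5 kcal/mol and -0.7 kcal/mol fall eight of ten moves: this step lies inside that span. Take the barrier at M06-2X/def2-TZVP of a next step computed alike and add the median of its class; the barrier at ωB97M-V/def2-TZVP should lie within 0.5 kcal/mol of that: it held in eight of ten or more of these steps. Before anything is added, this step's two barriers stand 1.2 kcal/mol apart; the median puts the sum at 15.5 kcal/mol, a distance of 0.2 kcal/mol: within the allowance. This step belongs to the 166 steps counted.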